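`CS(=O)(=O)[N:6]=[N+:2]=[N-:7].c1cc([C:3]#[CH:8])ccn1`

I start with the drawing. N6 is the azide nitrogen bonded to sulfur, and it carries the methylsulfonyl group. N2 is the central nitrogen and N7 the terminal one. On the other partner, C3 carries the pyridine ring. C8 is the alkyne end, and it carries hydrogen. The step as drawn is `CS(=O)(=O)[N:6]=[N+:2]=[N-:7].c1cc([C:3]#[CH:8])ccn1>>CS(=O)(=O)[n:6]1[n:2][n:7][cH:8][c:3]1-c1ccncc1`. As drawn, from left to right, this step is a 1,3-dipolar cycloaddition of an azide to an alkyne. Two bonds form: N6-C3 and N7-C8. The product ring has five atoms. N6 ends up bonded to C3, so the methylsulfonyl group and the pyridine ring sit on adjacent ring atoms.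

What barrier should this step have? The forecaster reasoned that the sulfonyl group would pull electron density from the azide and lower the barrier somewhat. It reasoned that the pyridyl ring would leave the alkyne a poor donor. The forecaster argued that two electron-poor partners would be badly matched and keep the barrier up. It expected the groups on adjacent ring atoms to raise the barrier a little.

And the overall energy? The forecaster reasoned that two strong sigma bonds would replace weaker pi bonds. It expected the new aromatic ring to add to that gain. It expected the sulfonyl group and the adjacent substituents to take some of it back.

I fix the frame for the energies now: unless something else is named, barriers are counted from the separated molecules and given in electronic energy, in the gas phase, at ωB97M-V/def2-TZVP//B3LYP-D3(BJ)/def2-SVP. The calculation gives a 20.3 kcal/mol barrier at ωB97M-V/def2-TZVP//B3LYP-D3(BJ)/def2-SVP in the gas phase, in electronic energy, above the separated molecules. The blind forecast of 24.0 kcal/mol for the barrier in electronic energy above the separated molecules at ωB97M-V/def2-TZVP//B3LYP-D3(BJ)/def2-SVP in the gas phase lies 3.7 kcal/mol over the calculated value.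

What else can this one saddle point be called? I go through the kinds of energy, one at a time. Zero-point energy comes first, and that makes a 20.9 kcal/mol barrier at ωB97M-V/def2-TZVP//B3LYP-D3(BJ)/def2-SVP in the gas phase, in electronic energy with zero-point energy, above the separated molecules.

The enthalpy of activation is the enthalpy difference between the saddle point and the separated molecules, which is the electronic energy difference with zero-point and thermal terms included. Here I read a 20.6 kcal/mol barrier at ωB97M-V/def2-TZVP//B3LYP-D3(BJ)/def2-SVP in the gas phase, in enthalpy, above the separated molecules.

Now free energy, where I find a 33.3 kcal/mol barrier at ωB97M-V/def2-TZVP//B3LYP-D3(BJ)/def2-SVP in the gas phase, in free energy (harmonic, 1 atm), above the separated molecules. The treatment of the low modes is the next switch, and it brings a 34.3 kcal/mol barrier at ωB97M-V/def2-TZVP//B3LYP-D3(BJ)/def2-SVP in the gas phase, in free energy (low modes after Grimme, 1 atm), above the separated molecules. I go back and switch the standard state, which brings a 31.4 kcal/mol barrier at ωB97M-V/def2-TZVP//B3LYP-D3(BJ)/def2-SVP in the gas phase, in free energy (harmonic, 1 M), above the separated molecules. With both switches I reach a 32.4 kcal/mol barrier at ωB97M-V/def2-TZVP//B3LYP-D3(BJ)/def2-SVP in the gas phase, in free energy (low modes after Grimme, 1 M), above the separated molecules.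

Next I keep the geometries and change the level. On the geometries optimised at B3LYP-D3(BJ)/def2-SVP, the saddle point's and those of the minima on both sides, the barrier in electronic energy above the separated molecules in the gas phase comes to 12.7 kcal/mol at B3LYP-D3(BJ)/def2-SVP, 23.4 kcal/mol at M06-2X/def2-TZVP, 16.7 kcal/mol at PBE0-D3(BJ)/def2-TZVP and 20.3 kcal/mol at ωB97M-V/def2-TZVP. I take the gaps one by one. With B3LYP-D3(BJ)/def2-SVP as the reference, M06-2X/def2-TZVP//B3LYP-D3(BJ)/def2-SVP gives a barrier, counted from the separated molecules, that is 10.7 kcal/mol higher, in electronic energy in the gas phase. With B3LYP-D3(BJ)/def2-SVP as the reference, PBE0-D3(BJ)/def2-TZVP//B3LYP-D3(BJ)/def2-SVP gives a barrier, counted from the separated molecules, that is 4.0 kcal/mol higher, in electronic energy in the gas phase.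

Where does the step lead? The path ends with a reaction energy of -53.1 kcal/mol at ωB97M-V/def2-TZVP//B3LYP-D3(BJ)/def2-SVP in the gas phase, in electronic energy, between the minima at the two ends of the path. The geometry's own level has a reaction energy of -51.4 kcal/mol at B3LYP-D3(BJ)/def2-SVP in the gas phase, in electronic energy, between the minima at the two ends of the path. The separated species show a reaction energy of -63.2 kcal/mol at ωB97M-V/def2-TZVP//B3LYP-D3(BJ)/def2-SVP in the gas phase, in electronic energy, between the separate, relaxed molecules of the two sides. The blind forecast of -61.0 kcal/mol for the reaction energy in electronic energy between the separate, relaxed molecules of the two sides at ωB97M-V/def2-TZVP//B3LYP-D3(BJ)/def2-SVP in the gas phase lies 2.2 kcal/mol over the calculated value.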